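What has to happen in `CC(C)C[C:7]([SiH2:5]C)=[O:1]>>CC(C)C[C:7][O:1][SiH2:5]C`? Si5-O1 has to form and Si5-C7 has to break. On the left, Si5 carries a methyl group and two hydrogens and is bonded to C7, and C7 also bears the branched alkyl chain and the double bond to O1. On the right, Si5 is bonded to O1, C7-O1 drops to a single bond, and C7 has O1 and the chain as its two neighbours. As drawn, from left to right, this step is a 1,2-shift of silicon from carbon to oxygen in an acylsilane.

A sceptic wants to know where any number comes from. The saddle point and the minima on both sides were optimised at B3LYP-D3(BJ)/def2-SVP in the gas phase, and every other level is a single point on those structures. What does it cost to reach that saddle point? How far does the number differ from one level to another? What separates reactant and product at each level?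

Before any energy, the convention: what follows is electronic energy at B3LYP-D3(BJ)/def2-SVP in the gas phase, with each barrier counted from the reactant at its lowest located minimum, wherever nothing else is named. For the climb itself, the calculation finds a barrier of 37.2 kcal/mol at B3LYP-D3(BJ)/def2-SVP in the gas phase, in electronic energy, above the reactant at its lowest located minimum. With the dispersion term left out, the same structures carry a barrier of 37.3 kcal/mol at B3LYP/def2-SVP//B3LYP-D3(BJ)/def2-SVP in the gas phase, in electronic energy, above the reactant at its lowest located minimum. What does another basis set do to the answer? It comes out as a barrier of 33.5 kcal/mol at B3LYP-D3(BJ)/def2-TZVP//B3LYP-D3(BJ)/def2-SVP in the gas phase, in electronic energy, above the reactant at its lowest located minimum. A second functional enters with a barrier of 37.0 kcal/mol at PBE0-D3(BJ)/def2-SVP//B3LYP-D3(BJ)/def2-SVP in the gas phase, in electronic energy, above the reactant at its lowest located minimum. Its partner on the other basis set stands at a barrier of 32.7 kcal/mol at PBE0-D3(BJ)/def2-TZVP//B3LYP-D3(BJ)/def2-SVP in the gas phase, in electronic energy, above the reactant at its lowest located minimum. The last level in the series brings a barrier of 36.9 kcal/mol at ωB97X-D/def2-SVP//B3LYP-D3(BJ)/def2-SVP in the gas phase, in electronic energy, above the reactant at its lowest located minimum.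

Now the two ends of the path, in the same order of levels. The starting value is a reaction energy of 33.8 kcal/mol at B3LYP-D3(BJ)/def2-SVP in the gas phase, in electronic energy, between the reactant and the product, each at its lowest located minimum. Next comes a reaction energy of 32.7 kcal/mol at B3LYP/def2-SVP//B3LYP-D3(BJ)/def2-SVP in the gas phase, in electronic energy, between the reactant and the product, each at its lowest located minimum. The third entry is a reaction energy of 30.2 kcal/mol at B3LYP-D3(BJ)/def2-TZVP//B3LYP-D3(BJ)/def2-SVP in the gas phase, in electronic energy, between the reactant and the product, each at its lowest located minimum. The fourth is a reaction energy of 36.0 kcal/mol at PBE0-D3(BJ)/def2-SVP//B3LYP-D3(BJ)/def2-SVP in the gas phase, in electronic energy, between the reactant and the product, each at its lowest located minimum. The fifth is a reaction energy of 32.1 kcal/mol at PBE0-D3(BJ)/def2-TZVP//B3LYP-D3(BJ)/def2-SVP in the gas phase, in electronic energy, between the reactant and the product, each at its lowest located minimum. The series closes with a reaction energy of 34.4 kcal/mol at ωB97X-D/def2-SVP//B3LYP-D3(BJ)/def2-SVP in the gas phase, in electronic energy, between the reactant and the product, each at its lowest located minimum.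

What remains is the size of each step away from the level of the geometry, and the dispersion term comes up for inspection at the start. At B3LYP-D3(BJ)/def2-SVP, in electronic energy, the D3(BJ) dispersion term moves the barrier, counted from the reactant at its lowest located minimum, by 0.1 kcal/mol: the two values count as about the same. Then the basis set: going from B3LYP-D3(BJ)/def2-SVP to B3LYP-D3(BJ)/def2-TZVP//B3LYP-D3(BJ)/def2-SVP, in electronic energy in the gas phase, lowers the barrier, counted from the reactant at its lowest located minimum, by 3.7 kcal/mol. On to the second functional: going from B3LYP-D3(BJ)/def2-SVP to PBE0-D3(BJ)/def2-SVP//B3LYP-D3(BJ)/def2-SVP, in electronic energy in the gas phase, moves the barrier, counted from the reactant at its lowest located minimum, by 0.2 kcal/mol: the two values count as about the same. With its other basis set, going from B3LYP-D3(BJ)/def2-SVP to PBE0-D3(BJ)/def2-TZVP//B3LYP-D3(BJ)/def2-SVP, in electronic energy in the gas phase, lowers the barrier, counted from the reactant at its lowest located minimum, by 4.5 kcal/mol. And for the last entry, going from B3LYP-D3(BJ)/def2-SVP to ωB97X-D/def2-SVP//B3LYP-D3(BJ)/def2-SVP, in electronic energy in the gas phase, moves the barrier, counted from the reactant at its lowest located minimum, by 0.3 kcal/mol: the two values count as about the same.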